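`[H]/N=[C:6]1\[O:1][CH2:4][C@@H:8]1O`

Four bonds have to change, C8-C4, O1-C6, C8-C6 and C4-O1, in the reaction `[H]/N=[C:6]1\[O:1][CH2:4][C@@H:8]1O>>[O:1]=[CH2:4].N=[C:6]=[CH:8]O`. This step is classed by the bonds that change in it: a carbon-carbon bond breaks, a carbon-oxygen bond breaks, a carbon-carbon single bond becomes a double bond and a carbon-oxygen single bond becomes a double bond; the other members are steps that start from one molecule, taken from two public data sets and computed anew, that share this pattern. Of a structure only the changing bonds, and which of them have an atom in common, decide on membership; 9 non-hydrogen atoms is the largest member's size. The reactant is a single molecule built on a four-membered ring of O1, C4, C8 and C6. O1 is the one oxygen of the ring, and it links C6 to C4. C4 is a methylene carbon, joined to O1 and C8. C8 bears a hydroxyl group and one hydrogen, and it is the stereocentre of the molecule. C6 carries no hydrogen: within the ring it is bonded to O1 and C8, and outside the ring it has a double bond to a nitrogen that bears one hydrogen. Two ring bonds that share no atom are lost: C8-C4 breaks and O1-C6 breaks. The other two ring bonds stay between the same atoms: C8-C6 rises to a double bond and C4-O1 rises to a double bond. At the saddle point the reacting atoms form a ring of four atoms. Two molecules result: formaldehyde, with O1 as the carbonyl oxygen on C4, and a ketenimine, in which C6 stands between two double bonds, one to nitrogen and one to C8, and the stereocentre at C8 is gone. Both barriers count from the minimum at the reactant end of the path, at B3LYP-D3(BJ)/def2-SVP, with geometries and harmonic frequencies of that level, as an ideal gas at 298.15 K and 1 atm; in this class one molecule passes through the saddle point. From electronic to Gibbs free energy a barrier adds three changes: zero-point energy, thermal enthalpy, and entropy times minus the temperature. For this step the calculation gives 58.0 kcal/mol in electronic energy and 53.9 kcal/mol in free energy: its correction is -4.1 kcal/mol. One molecule keeps its translation and nearly all its rotation: the entropy term alone comes to -1.0 kcal/mol. 90 steps counted for the class: a median correction of -3.5 kcal/mol, four in five between -4.6 kcal/mol and -2.7 kcal/mol; this step's correction lies inside that range. To estimate a further step of this class, take 3.5 kcal/mol off its electronic barrier and expect to be within 1.1 kcal/mol, as for at least four in five counted steps. 58.0 kcal/mol less 3.5 kcal/mol leaves 54.5 kcal/mol; computed: 53.9 kcal/mol; the gap, 0.6 kcal/mol, lies inside the margin. On the same geometries the more reliable ωB97M-V/def2-TZVP gives this step an electronic barrier of 65.4 kcal/mol.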